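`[H]/[N:1]=[C:9](C)\[C:3](C)=[C:6](\C)O`

Take the ring of four atoms in which the bonds change at the saddle point, N1, C9, C6 and C3, and read it off the drawn reaction: `[H]/[N:1]=[C:9](C)\[C:3](C)=[C:6](\C)O>>C[C:9]12[NH:1][C:3]1(C)[C:6]2(C)O`. A carbon-carbon bond forms, a carbon-nitrogen bond forms, a carbon-carbon double bond becomes a single bond and a carbon-nitrogen double bond becomes a single bond: this pattern the step shares with the other members of its class, steps that start from one molecule, all from a public data set, all recomputed at one level. Membership goes by the changing bonds and by which of them share an atom, not by what else the molecule bears; the largest member has 9 non-hydrogen atoms. What is your starting molecule? It is one open chain with N1 at one end and C6 at the other, and it holds two double bonds: a carbon-nitrogen double bond between N1 and C9 and a carbon-carbon double bond between C3 and C6, with a single bond between C9 and C3 in the middle. What sits on each of these atoms? N1 bears one hydrogen, C9 and C3 bear one methyl group each, and C6 bears a methyl group and a hydroxyl group. Now take the changes one at a time. C6-C9 forms, joining the carbon with the hydroxyl group to C9. C3-N1 forms, joining the nitrogen to C3. C6-C3 drops to a single bond, and C9-N1 drops to a single bond. What is new in the product? You now have two three-membered rings that share C3 and C9, one closed by N1 and the other by C6. N1 bears its hydrogen and two carbons, C9 and C3 each bear a methyl group and three ring bonds, and C6 bears two ring bonds, a methyl group and a hydroxyl group. Measured from the minimum at the reactant end of the path, the two barriers share one level, B3LYP-D3(BJ)/def2-SVP in the gas phase, which also gave geometries and harmonic frequencies; in this class one molecule passes through the saddle point. The energy that vibrations keep at absolute zero, the zero-point energy, differs between starting point and saddle point: that difference is added to the electronic barrier. With zero-point energy the barrier of this step reads 84.8 kcal/mol, in electronic energy 87.7 kcal/mol: they differ by the correction, -2.9 kcal/mol. 77 of this class's steps give a median correction of -1.9 kcal/mol; their middle four fifths span -2.8 kcal/mol to -0.5 kcal/mol; the step told here lies under that range. The rule to carry over: electronic barrier less 1.9 kcal/mol gives the barrier with zero-point energy, within 1.4 kcal/mol for at least four in five counted steps. The rule's answer for this step is 85.8 kcal/mol, the calculated barrier 84.8 kcal/mol; they part by 1.0 kcal/mol: inside the margin; the margin is the greater distance from the median to an end of the range, so a step past the end nearer the median may still fall inside it.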